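Read the reaction as drawn, `COC(=O)C[N+:3](=[CH2:9])[O-:2].CC(=O)N[CH:1]=[CH2:5]>>COC(=O)C[N:3]1[CH2:9][C@H:1](NC(C)=O)[CH2:5][O:2]1`, and start with the groups around the reacting atoms. N3 carries a formal positive charge and O2, bonded to it, a formal negative charge. C9 is a methylene end, double-bonded to N3, with two hydrogens and no further group. A third substituent on N3 is a methylene that leads to the ester group, so that group sits one atom away from N3. In the partner, C5 is the bare methylene end of the double bond, and C1 carries one hydrogen and the acetamido group, attached through its nitrogen.

The step drawn here, read from left to right, is a 1,3-dipolar cycloaddition of a nitrone to an alkene.

Two bonds form, C9-C1 and O2-C5. C9-N3 drops to a single bond, and C1-C5 drops to a single bond. The product, `COC(=O)C[N:3]1[CH2:9][C@H:1](NC(C)=O)[CH2:5][O:2]1`, has a five-membered ring of three carbons, a nitrogen and an oxygen. In it, N3 and O2 carry no formal charge, the ester side chain stays on N3, and C1, with the acetamido group, is a stereocentre between C9 and C5.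

The question now is what the path does between these two structures, and that calls for energies and bond orders. Unless something else is named, an energy here is an electronic energy at B3LYP-D3(BJ)/def2-SVP in the gas phase and a barrier is counted from the complex of the two partners. Bond orders are Wiberg bond orders in the IAO basis. The path has a single stage.

Where on the path does the transition state lie? 51% of the stretch of the path in which the bonds change lies before the transition state.

What do the distances between C9 and C1 and between O2 and C5 look like around that place? Once 50% of the stretch of the path in which the bonds change lies behind, the electronic energy at B3LYP-D3(BJ)/def2-SVP in the gas phase has come to 17.7 kcal/mol above the complex of the two partners; C9-C1 measures 2.09 Å (bond order 0.42), O2-C5 measures 2.13 Å (0.36).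

How far have the two forming bonds come at the transition state, by bond order? The two forming bonds have made 43% of their change in bond order at the transition state, on average: by that measure (under 40% early, over 60% late) it is central; where it lies on the way, in per cent of the stretch, is another measure.

How high is the barrier on this path? The calculation gives a barrier of 17.7 kcal/mol in electronic energy above the complex of the two partners at B3LYP-D3(BJ)/def2-SVP in the gas phase. Beside it stands a barrier of 20.7 kcal/mol in electronic energy above the complex of the two partners at ωB97M-V/def2-TZVP//B3LYP-D3(BJ)/def2-SVP in the gas phase.

Turn then once more to C9-C1 and O2-C5: once 98% of the stretch of the path in which the bonds change lies behind, the electronic energy at B3LYP-D3(BJ)/def2-SVP in the gas phase has come to 10.4 kcal/mol below the complex of the two partners; C9-C1 measures 1.59 Å (bond order 0.93), O2-C5 measures 1.62 Å (0.86).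

At 98% of that stretch the path is not yet at its end: the energy there lies 7.0 kcal/mol above the minimum at the product end of the path. The whole step has a -17.4 kcal/mol reaction energy in electronic energy between the minima at the two ends of the path at B3LYP-D3(BJ)/def2-SVP in the gas phase.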